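`CCO[CH2:7][C:3][N:9](C)C`

H7-C3 and H7-C7 are the two bonds we have to deal with in `CCO[CH2:7][C:3][N:9](C)C>>CCO/[CH:7]=[CH:3]/[N:9](C)C`. H7-C3 forms and H7-C7 breaks. Let us read the left side slowly. C3 has two neighbours, C7 and N9, and N9 carries two methyl groups. C7 carries the ethoxy oxygen and two hydrogens, and H7 is one of those two. On the right side C7 and C3 each hold one hydrogen, and C7-C3 rises to a double bond. C3-N9 is drawn single on both sides. The step drawn here, read from left to right, is a 1,2-shift of hydrogen in a singlet carbene.

Now we have questions for the board. How high is the saddle point that H7 has to pass on its way from C7 to C3? How far does that number differ from one level of theory to the next? And what do the same levels say about the energy of the right side against the left?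

We take the saddle point and the minima on both sides as optimised at B3LYP-D3(BJ)/def2-SVP in the gas phase, and every other level we use is a single point on those structures. Before we write any energy on the board, a word on conventions: unless something else is named, an energy here is an electronic energy at B3LYP-D3(BJ)/def2-SVP in the gas phase, and a barrier is counted from the reactant at its lowest located minimum. For the height of the saddle point, keeping the structures of the saddle point and of the minima on both sides as B3LYP-D3(BJ)/def2-SVP gave them, the barrier in electronic energy above the reactant at its lowest located minimum in the gas phase is 27.7 kcal/mol at B3LYP-D3(BJ)/def2-SVP, 30.8 kcal/mol at B3LYP/6-31G(d), 28.8 kcal/mol at M06-2X/6-311+G(d,p), 28.0 kcal/mol at M06-2X/def2-TZVP, 28.8 kcal/mol at ωB97M-V/def2-TZVP and 27.2 kcal/mol at ωB97X-D/def2-SVP.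

Now the reaction energies, with the two ends of the path taken on their own. We begin with a -33.4 kcal/mol reaction energy in electronic energy between the separate, relaxed molecules of the two sides at B3LYP-D3(BJ)/def2-SVP in the gas phase, and beside it we write a -31.8 kcal/mol reaction energy in electronic energy between the separate, relaxed molecules of the two sides at B3LYP/6-31G(d)//B3LYP-D3(BJ)/def2-SVP in the gas phase. The next pair on the board is a -31.5 kcal/mol reaction energy in electronic energy between the separate, relaxed molecules of the two sides at M06-2X/6-311+G(d,p)//B3LYP-D3(BJ)/def2-SVP in the gas phase and a -32.9 kcal/mol reaction energy in electronic energy between the separate, relaxed molecules of the two sides at M06-2X/def2-TZVP//B3LYP-D3(BJ)/def2-SVP in the gas phase. Closing the column come a -30.7 kcal/mol reaction energy in electronic energy between the separate, relaxed molecules of the two sides at ωB97M-V/def2-TZVP//B3LYP-D3(BJ)/def2-SVP in the gas phase and a -33.2 kcal/mol reaction energy in electronic energy between the separate, relaxed molecules of the two sides at ωB97X-D/def2-SVP//B3LYP-D3(BJ)/def2-SVP in the gas phase.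

Back to the barrier, where we now set each level beside the one that gave us the geometry, in the order of our row. We start at the left of the row: going from B3LYP-D3(BJ)/def2-SVP to B3LYP/6-31G(d)//B3LYP-D3(BJ)/def2-SVP, in electronic energy in the gas phase, raises the barrier, counted from the reactant at its lowest located minimum, by 3.1 kcal/mol. Next along the row, going from B3LYP-D3(BJ)/def2-SVP to M06-2X/6-311+G(d,p)//B3LYP-D3(BJ)/def2-SVP, in electronic energy in the gas phase, raises the barrier, counted from the reactant at its lowest located minimum, by 1.1 kcal/mol. One entry on, going from B3LYP-D3(BJ)/def2-SVP to M06-2X/def2-TZVP//B3LYP-D3(BJ)/def2-SVP, in electronic energy in the gas phase, moves the barrier, counted from the reactant at its lowest located minimum, by 0.3 kcal/mol, which counts as about the same. Then we come to the next entry, where going from B3LYP-D3(BJ)/def2-SVP to ωB97M-V/def2-TZVP//B3LYP-D3(BJ)/def2-SVP, in electronic energy in the gas phase, raises the barrier, counted from the reactant at its lowest located minimum, by 1.1 kcal/mol. And at the end of the row, going from B3LYP-D3(BJ)/def2-SVP to ωB97X-D/def2-SVP//B3LYP-D3(BJ)/def2-SVP, in electronic energy in the gas phase, moves the barrier, counted from the reactant at its lowest located minimum, by 0.5 kcal/mol, which counts as about the same.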